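Here, in `C[O:6][C@:5](C)(N)[C@H:4](C)[OH:9]>>C[O:6][C@H:4](C)[C@:5](C)(N)[OH:9]`, you have to make C5-O9 and C4-O6 and break C5-O6 and C4-O9. Two carbon-oxygen bonds form and two carbon-oxygen bonds break: this step and the other members of its class, steps that start from one molecule, taken from two public data sets and computed anew, share this pattern of bonds. Of a structure only the changing bonds, and which of them have an atom in common, decide on membership; 9 non-hydrogen atoms is the largest member's size. What is the molecule on the left? It is a substituted two-carbon chain, an open-chain secondary alcohol with a methoxy group and an amino group on the neighbouring carbon. Look at C5: you find the methoxy group, attached through O6, then a methyl group and the amino group, and its fourth bond goes to C4. C5 bears no hydrogen. And C4? It bears a methyl group, one hydrogen and the hydroxyl group, whose oxygen is O9. What does each oxygen carry apart from its carbon? O6 has a methyl group and O9 has a hydrogen. Both C4 and C5 are drawn as stereocentres, and no atom is drawn with a formal charge. Where do the reacting atoms meet? At the saddle point, C4, C5, O6 and O9 form a ring of four atoms. What is new in the product? C4 now bears the methoxy group through C4-O6, and C5 bears the hydroxyl group through C5-O9. Geometries from B3LYP-D3(BJ)/def2-SVP; on them electronic energies in the gas phase, barriers from the minimum at the reactant end of the path. -0.1 kcal/mol: by so much this step's barrier moves from B3LYP/def2-SVP, 68.8 kcal/mol, to B3LYP-D3(BJ)/def2-SVP, 68.7 kcal/mol. Eight of ten of the 127 steps of its class computed alike show a move between -0.6 kcal/mol and 0.0 kcal/mol, with a median of -0.3 kcal/mol: this step lies inside that span. A small median move, -0.3 kcal/mol: the allowance is what to mind; for a next step computed alike expect the barrier at B3LYP-D3(BJ)/def2-SVP within 0.3 kcal/mol of its barrier at B3LYP/def2-SVP plus the class's median: of the steps counted, eight of ten or more bear that out. This step's own barriers, 68.8 kcal/mol at B3LYP/def2-SVP and 68.7 kcal/mol at B3LYP-D3(BJ)/def2-SVP, differ by 0.1 kcal/mol; adding the median gives 68.5 kcal/mol and leaves 0.2 kcal/mol: within the allowance; on this step the median added makes the miss larger, not smaller. The 127 steps counted include this step.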